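The bonds to be made and broken are named by the atom labels of this reaction: `C[C:2]1=[CH:12][CH:6]=[C:10](c2ccccn2)[CH2:5][CH2:1]1.[CH:11]#[CH:13]>>C[c:2]1[cH:12][cH:6][c:10](-c2ccccn2)[cH:5][cH:1]1.[CH2:11]=[CH2:13]`.

The step drawn here, read from left to right, is a transfer of two hydrogens from a cyclohexadiene to an alkyne, drawn as one step.

Which bonds are new on the product side, and which are gone? H5-C11 and H1-C13 are new. H5-C5 and C1-H1 are gone. H5 passes from C5 to C11, and H1 passes from C1 to C13.

What stands on the left? The cyclohexadiene is a six-membered carbon ring with the double bonds C2-C12 and C6-C10, joined by the single bond C12-C6. C5 and C1 are its two ring methylene carbons, bonded to each other by C5-C1. C5 is also bonded to C10, and C1 to C2. C2 carries a methyl group. C10 carries a pyridine ring, attached through the carbon next to the pyridine nitrogen. Its partner is ethyne, with the triple bond C11-C13 and one hydrogen on each carbon.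

What stands on the right? The ring of C1, C2, C12, C6, C10 and C5 is now a benzene ring, with one hydrogen left on each of C5 and C1. C5-C1, C5-C10, C1-C2 and C12-C6 gain double-bond character, and C2-C12 and C6-C10 lose double-bond character. The other product is ethene, with C11-C13 drawn double. The former H5 sits on C11 and the former H1 on C13, each beside the hydrogen that its carbon had in ethyne.

By reaction energy is meant the difference between the separate, relaxed molecules of the two sides; the two levels differ in how the energy is computed, not in the structures: the geometries are those of B3LYP-D3(BJ)/def2-SVP; the comparison is of electronic energies in the gas phase. From B3LYP-D3(BJ)/def2-SVP to ωB97M-V/def2-TZVP this step's reaction energy goes from -51.8 kcal/mol to -47.3 kcal/mol: the reaction energy shifts by +4.5 kcal/mol. For this class (46 counted steps), shifts run from +3.3 kcal/mol to +5.3 kcal/mol in eight cases of ten, with a median of +4.2 kcal/mol; this step, one of those counted, lies inside that span. For a further step of this class, add 4.2 kcal/mol to its reaction energy at B3LYP-D3(BJ)/def2-SVP to estimate the one at ωB97M-V/def2-TZVP, usually to within 1.1 kcal/mol (how far that span reaches from its median); that margin is on the change of level alone. On this step: -51.8 kcal/mol plus 4.2 kcal/mol gives -47.6 kcal/mol, against -47.3 kcal/mol at ωB97M-V/def2-TZVP, a gap of 0.3 kcal/mol, inside the margin; the rule aside, 4.5 kcal/mol separates the value at B3LYP-D3(BJ)/def2-SVP from the value at ωB97M-V/def2-TZVP.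

How often such an estimate holds was counted on some computed cases of the class; for further cases it may hold less often.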